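The forecaster saw the drawn structures, the bonds that change, the level and the medium, and it saw no number of the calculation. The step as drawn is `CN(C)C(=O)[C:2]1=[CH:9][C@@H:3]2[C:4](=O)[O:5][C@H:11]1[C:6](C(F)(F)F)=[CH:1]2>>O=[C:4]=[O:5].CN(C)C(=O)[c:2]1[cH:11][c:6](C(F)(F)F)[cH:1][cH:3][cH:9]1`. The step drawn here, read from left to right, is a retro-Diels-Alder loss of carbon dioxide from the bicyclic adduct of a 2-pyrone and an alkyne.

The reactant holds a six-membered carbon ring, with C2, C9, C3, C1, C6 and C11 in sequence and double bonds drawn between C2 and C9 and between C1 and C6. A lactone bridge of two atoms, the carbonyl carbon C4 and the oxygen O5, spans the ring from C3 to C11. The dimethylamide group stands on C2 and the trifluoromethyl group on C6. Two bonds break, C3-C4 and C11-O5, and these are the two bonds that tie the bridge to the ring. C4 and O5 leave as carbon dioxide, and O5-C4 rises to a double bond in that molecule. The six ring carbons remain as the benzene ring of the product, where the two substituents stand on ring carbons separated by C11.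

From these structures the forecaster reasoned that the step should release a great deal of energy, since a benzene ring and a very stable small molecule would both appear. It concluded that a step with so large a driving force should pass through an early transition state resembling the reactant. The forecaster pictured the ring still unflattened at that point and the departing fragment still bent. The forecaster expected the same driving force to keep the barrier down. The forecaster assumed that the dimethylamide and trifluoromethyl groups would nudge the barrier slightly lower, and that their influence would be secondary. The forecaster argued that both breaking bonds should be only moderately stretched at the transition state. It concluded that C3-C4 should be stretched beyond C11-O5 at that point.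

The energies come next. Unless something else is named, an energy here is an electronic energy at ωB97X-D/def2-SVP on geometries from B3LYP-D3(BJ)/def2-SVP in the gas phase, and a barrier is counted from the reactant at its lowest located minimum. For the step as a whole the calculation yields a reaction energy in electronic energy between the separate, relaxed molecules of the two sides at ωB97X-D/def2-SVP//B3LYP-D3(BJ)/def2-SVP in the gas phase that comes to -43.4 kcal/mol. The path from reactant to product carries a 20.1 kcal/mol barrier in electronic energy above the reactant at its lowest located minimum at ωB97X-D/def2-SVP//B3LYP-D3(BJ)/def2-SVP in the gas phase. The blind forecast of 19.0 kcal/mol for the barrier in electronic energy above the reactant at its lowest located minimum at ωB97X-D/def2-SVP//B3LYP-D3(BJ)/def2-SVP in the gas phase came out 1.1 kcal/mol too low, which counts as a hit.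

The geometry of the saddle point is the next question. The optimised path starts with C3-C4 measuring 1.55 Å at the reactant end of the path and passes through C3-C4 measuring 1.76 Å at the transition state. The forecast of 2.20 Å for C3-C4 came out 0.44 Å too long. For the carbon-oxygen bond the same path has C11-O5 measuring 1.46 Å at the reactant end of the path and C11-O5 measuring 1.91 Å at the transition state. The forecast of 2.05 Å for C11-O5 came out 0.14 Å too long, which counts as a hit. The forecast that C3-C4 would be stretched beyond C11-O5 does not hold.

By bond order is meant the Wiberg bond order in the IAO basis, by charge the IAO charge, at B3LYP-D3(BJ)/def2-SVP. The two breaking bonds show a bond order of 0.64 for C3-C4 at the transition state and a bond order of 0.46 for C11-O5. The ring bonds drawn double in the reactant show a bond order of 1.67 for C1-C6 and a bond order of 1.65 for C9-C2. The ring bonds at C3 show a bond order of 1.10 for C3-C1 and a bond order of 1.11 for C3-C9. Those at C11 show a bond order of 1.14 for C6-C11 and a bond order of 1.15 for C11-C2. Within the carbon dioxide unit the calculation has a bond order of 1.39 for O5-C4. C3-C4 stands at 29% of its change in bond order, and C11-O5 stands at 49% of its change in bond order. On average the two breaking bonds stand at 39% of their change in bond order. C11-O5 is further along than C3-C4 at the transition state. The path runs in one stage. The blind forecast that the transition state would be early holds: this is an early transition state.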